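The forecaster's first thought on seeing the structures would be of a ring. We draw `C[CH:9]([CH3:6])[C@@H:7](C)[OH:1]` on the board and mark what has to happen. The hydroxyl hydrogen H1 and a methyl hydrogen H6 must meet, and H6-H1 forms. C6-H6 breaks, O1-H1 breaks, and the central bond C9-C7 breaks. What remains on the board is `[CH2:6]=[CH:9]C`, `C[CH:7]=[O:1]` and `[H][H]`. C9-C6 rises to a double bond, and C7-O1 rises to a double bond. Going round, we count H6, C6, C9, C7, O1 and H1, which gives six reacting atoms in a cycle.

Now we follow the reasoning of somebody who has only this drawing. The forecaster reasoned that the electrons shift around the cycle and that no charge separation is needed. It reasoned that the three bonds to be given up are strong ones. The forecaster judged that the new bond between the hydrogens and the two new pi bonds would not repay them. The products should then lie above the alcohol, so the saddle point was expected on the product side of the path. On cost, the forecaster argued that the two hydrogens must join while both are still partly bound to their old partners. It reasoned further that the carbon-carbon bond must stretch before the pi bonds could give anything back. The methyl groups on C9 and C7 were expected to help the developing double bonds somewhat, and the forecaster thought that they would not change the character of the step. A costly barrier was what it expected. For the geometry, the forecaster pictured the two carbon fragments as almost separate at the top, so the central bond should be stretched a great deal. The bond from oxygen to hydrogen should be stretched too, but the forecaster thought that it would give less dramatically, since a light atom would have only a short way to go.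

Let us turn to the calculation, beginning with geometry. We start from a C9-C7 distance of 1.55 Å at the reactant end of the path, and the optimised saddle point has a C9-C7 distance of 2.23 Å at the transition state. The forecast of 2.15 Å for C9-C7 was 0.08 Å too short, which counts as a hit. Next on the board is the hydroxyl group. Here the alcohol shows an O1-H1 distance of 0.97 Å at the reactant end of the path, and at the top of the path we find an O1-H1 distance of 1.39 Å at the transition state. For this bond, the forecast of 1.30 Å for O1-H1 was 0.09 Å too short, which counts as a hit. The two hydrogens themselves stand at an H6-H1 distance of 0.90 Å, which we write next to an H6-H1 distance of 0.76 Å at the product end of the path.

How far have the bonds come? One convention goes on the board: by bond order is meant the Wiberg bond order in the IAO basis, by charge the IAO charge, at B3LYP-D3(BJ)/def2-SVP. In the computed structure, C9-C7 has made 65% of its change in bond order at the transition state, and O1-H1 has made 66% of its change in bond order. For the methyl hydrogen, C6-H6 has made 69% of its change in bond order, while H6-H1 has made 57% of its change in bond order. On average the four forming and breaking bonds stand at 64% of their change in bond order. As to the place of the saddle point, the blind forecast that the transition state would be late holds: the saddle point is late.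

That leaves the height, and we need a second convention: unless something else is named, an energy here is an electronic energy at ωB97M-V/def2-TZVP on geometries from B3LYP-D3(BJ)/def2-SVP in the gas phase, and a barrier is counted from the minimum at the reactant end of the path. The calculation gives a 90.6 kcal/mol barrier in electronic energy above the minimum at the reactant end of the path at ωB97M-V/def2-TZVP//B3LYP-D3(BJ)/def2-SVP in the gas phase. The blind forecast of 76.0 kcal/mol for the barrier in electronic energy above the minimum at the reactant end of the path at ωB97M-V/def2-TZVP//B3LYP-D3(BJ)/def2-SVP in the gas phase was 14.6 kcal/mol too low.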